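`CC(C)(C)[C:3]#[N+:8][CH2-:7].N#C[C:5]#[C:4]C#N`

Two bonds have to be made: C3-C5 forms and C7-C4 forms. No bond is broken outright. The partners are `CC(C)(C)[C:3]#[N+:8][CH2-:7]`, in which C3 carries the tert-butyl group and is joined through N8 to the methylene carbon C7, and `N#C[C:5]#[C:4]C#N`, an alkyne whose carbons C5 and C4 each bear a cyano group. As drawn, N8 has a formal positive charge and C7 a formal negative one, and both charges are gone in the product `CC(C)(C)[C:3]1=[N:8][CH2:7][C:4](C#N)=[C:5]1C#N`. In the drawn structures C3-N8 drops to a double bond and C5-C4 drops to a double bond. The product holds a ring of five atoms with the two cyano groups on neighbouring ring carbons and the methylene group between N8 and C4. At the saddle point the reacting atoms C3, N8, C7, C4 and C5 form a ring of five atoms.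

How high is the barrier of this ring closure, and how much energy is set free along the path? For the numbers one convention applies: the level is B3LYP-D3(BJ)/def2-SVP in the gas phase and the energies are given in electronic energy, unless something else is named; a barrier is counted from the complex of the two partners. All stationary points, the saddle point and the minima on both sides of it, were optimised at that level, and every other level enters as a single point on those structures. The geometry's own level yields a reaction energy in electronic energy between the minima at the two ends of the path at B3LYP-D3(BJ)/def2-SVP in the gas phase that comes to -85.7 kcal/mol.

How do the numbers read with the second functional and its two basis sets? With the first of these basis sets the calculation finds a reaction energy in electronic energy between the minima at the two ends of the path at M06-2X/6-31G(d)//B3LYP-D3(BJ)/def2-SVP in the gas phase that comes to -95.7 kcal/mol. As for the barrier, in electronic energy in the gas phase, the change from B3LYP-D3(BJ)/def2-SVP to M06-2X/6-31G(d)//B3LYP-D3(BJ)/def2-SVP moves the barrier, counted from the complex of the two partners, by 0.2 kcal/mol, which counts as about the same. The second basis set leads to a reaction energy in electronic energy between the minima at the two ends of the path at M06-2X/6-311+G(d,p)//B3LYP-D3(BJ)/def2-SVP in the gas phase that comes to -92.3 kcal/mol. For the climb to the saddle point, in electronic energy in the gas phase, the change from B3LYP-D3(BJ)/def2-SVP to M06-2X/6-311+G(d,p)//B3LYP-D3(BJ)/def2-SVP moves the barrier, counted from the complex of the two partners, by 0.0 kcal/mol, which counts as about the same. Set side by side, the barrier in electronic energy above the complex of the two partners in the gas phase, always with the saddle point and the minima on both sides as optimised at B3LYP-D3(BJ)/def2-SVP, comes to 0.7 kcal/mol at B3LYP-D3(BJ)/def2-SVP, 0.7 kcal/mol at M06-2X/6-311+G(d,p) and 0.4 kcal/mol at M06-2X/6-31G(d).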